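`FC(F)[C:7]#[N+:6][S-:9].C[C:3](C)=[CH:8]c1ccco1`

Bonds to make: C7-C3 and S9-C8, in `FC(F)[C:7]#[N+:6][S-:9].C[C:3](C)=[CH:8]c1ccco1>>C[C:3]1(C)[C:7](C(F)F)=[N:6][S:9][C@H:8]1c1ccco1`. C7-N6 drops to a double bond and C3-C8 drops to a single bond, and both stay in the product. Reading the left side: C7 carries the difluoromethyl group, N6 has the formal plus charge, and S9 has the formal minus charge at the end of the chain. In the other molecule C3 carries two methyl groups, and C8 carries one hydrogen and the furan ring. The new bonds tie the two ends of that chain to the two alkene carbons: C7 to C3, S9 to C8. The product has a new five-membered ring beside the furan ring. Going round it: C3, C7, N6, S9, C8, back to C3.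

As drawn, from left to right, this step is a 1,3-dipolar cycloaddition of a nitrile sulfide to an alkene.

The saddle point and the minima on both sides were optimised at B3LYP-D3(BJ)/def2-SVP in gas phase, and each other level below is a single point on those geometries. Open points: how high does this saddle point stand, what happens to the number if the zero is moved to a complex of the two molecules, and how far does it differ from level to level? Energies are given in electronic energy at B3LYP-D3(BJ)/def2-SVP in the gas phase, unless something else is named, and a barrier is counted from the separated molecules.

Start at the level of the geometry. The saddle point has a barrier of 1.4 kcal/mol in electronic energy above the separated molecules at B3LYP-D3(BJ)/def2-SVP in the gas phase. The two molecules also meet in a complex on the way in, and the saddle point has a barrier of 11.4 kcal/mol in electronic energy above the complex of the two partners at B3LYP-D3(BJ)/def2-SVP in the gas phase. Counted from the complex of the two partners the barrier in electronic energy at B3LYP-D3(BJ)/def2-SVP in the gas phase is 10.0 kcal/mol higher than counted from the separated molecules. The depth of the complex is no sharp number here: in a double-zeta basis close partners borrow each other's basis functions, and that lowers both the complex and the transition state by a few kcal/mol against the separated molecules.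

Now the far end of the step, with the ring closed. The calculation has a reaction energy in electronic energy between the separate, relaxed molecules of the two sides at B3LYP-D3(BJ)/def2-SVP in the gas phase that comes to -48.0 kcal/mol.

Next in line is B3LYP/def2-SVP, the name with the dispersion term gone. What does the saddle point look like there? It has a barrier of 11.7 kcal/mol in electronic energy above the separated molecules at B3LYP/def2-SVP//B3LYP-D3(BJ)/def2-SVP in the gas phase. At B3LYP-D3(BJ)/def2-SVP, in electronic energy, the D3(BJ) dispersion term lowers the barrier, counted from the separated molecules, by 10.3 kcal/mol. And the closed ring? The step as a whole carries a reaction energy in electronic energy between the separate, relaxed molecules of the two sides at B3LYP/def2-SVP//B3LYP-D3(BJ)/def2-SVP in the gas phase that comes to -36.3 kcal/mol.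

The remaining level is ωB97X-D/def2-SVP, another functional on the same basis set. Same two questions, barrier and then the whole step. The saddle point has a barrier of 6.7 kcal/mol in electronic energy above the separated molecules at ωB97X-D/def2-SVP//B3LYP-D3(BJ)/def2-SVP in the gas phase. Going from B3LYP-D3(BJ)/def2-SVP to ωB97X-D/def2-SVP//B3LYP-D3(BJ)/def2-SVP, in electronic energy in the gas phase, raises the barrier, counted from the separated molecules, by 5.3 kcal/mol. The step as a whole carries a reaction energy in electronic energy between the separate, relaxed molecules of the two sides at ωB97X-D/def2-SVP//B3LYP-D3(BJ)/def2-SVP in the gas phase that comes to -56.3 kcal/mol.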